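Start with what is drawn. Partner A is `COC(=O)[CH:2]=[N+:4]=[N-:3]`, which bears C2, N3 and N4, and partner B is `[CH2:7]=[C:6](C)CC`, which bears C6 and C7. In partner A the carbon C2 carries one hydrogen and the methyl ester group, and it is tied to the central nitrogen N4, which in turn bears the terminal nitrogen N3. In partner B the carbon C6 carries a methyl and an ethyl group, while C7 is a plain methylene end. The whole step is `COC(=O)[CH:2]=[N+:4]=[N-:3].CC[C:6](C)=[CH2:7]>>CC[C@:6]1(C)[C@H:2](C(=O)OC)[N:4]=[N:3][CH2:7]1`. Two new bonds are needed: C2-C6 forms and N3-C7 forms. The product `CC[C@@:6]1(C)[CH2:7][N:3]=[N:4][C@H:2]1C(=O)OC` is a ring of five atoms in which C6 has four carbon neighbours.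

From these structures the forecaster reasoned that the unsubstituted C7 would be the end of the alkene that pushes electrons outward. It reasoned that the ester group should pull density from C2 and that N3 would then be the end that takes electrons. The forecaster concluded that N3-C7 should be further along than C2-C6 at the transition state. It thought that the two alkyl groups on C6 and the ester group on C2 would keep these two carbons apart, so that C2-C6 should stay long there. For the climb, the forecaster judged the pairing of a plain alkyl alkene with an ester-bearing diazo compound to be sluggish, and it expected the count from the complex to add to the barrier.

Now the geometry. The reacting atoms form a ring of five atoms at the saddle point, with the ester carbonyl group s-trans to the reacting C2-N4 double bond, and the optimised structure has lengths of 2.27 Å for C2-C6 and 2.13 Å for N3-C7 at the transition state. For the carbon-carbon contact, the forecast of 2.45 Å for C2-C6 is 0.18 Å longer than the calculated value. The forecast of 2.15 Å for N3-C7 is 0.02 Å longer than the calculated value and counts as a hit.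

How far has each bond come? A word on the yardstick: the bond orders are of Wiberg's kind, in the IAO basis and the charges are IAO charges, at B3LYP-D3(BJ)/def2-SVP. By that yardstick C2-C6 stands at 36% of its change in bond order at the transition state, and N3-C7 stands at 39% of its change in bond order. On the question of which bond is further, the blind forecast that N3-C7 would be further along than C2-C6 at the transition state does not hold: at the transition state, N3-C7 and C2-C6 are about equally far along. As for the place of this point on the path, the saddle point is early, and the path runs in one stage.

What does it cost to bend each partner into this shape? In the calculation, the electronic distortion energy of partner B at B3LYP-D3(BJ)/def2-SVP in the gas phase, 11.0 kcal/mol, is smaller than that of partner A, 25.6 kcal/mol. Against this stands an electronic interaction energy of -19.9 kcal/mol between the two distorted partners at the transition state at B3LYP-D3(BJ)/def2-SVP in the gas phase.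

Only the height remains. As a convention, what follows is enthalpy at ωB97M-V/def2-TZVP on geometries from B3LYP-D3(BJ)/def2-SVP in the gas phase wherever nothing else is named, with each barrier counted from the complex of the two partners. The calculation finds a barrier in enthalpy above the complex of the two partners at ωB97M-V/def2-TZVP//B3LYP-D3(BJ)/def2-SVP in the gas phase that comes to 26.1 kcal/mol. Regarding that height, the blind forecast of 24.0 kcal/mol for the barrier in enthalpy above the complex of the two partners at ωB97M-V/def2-TZVP//B3LYP-D3(BJ)/def2-SVP in the gas phase lies 2.1 kcal/mol under the calculated value. The step ends with a reaction energy of -23.2 kcal/mol in enthalpy between the minima at the two ends of the path at ωB97M-V/def2-TZVP//B3LYP-D3(BJ)/def2-SVP in the gas phase.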